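`[N-:2]=[N+:5]=[O:7].CN(C)C(=O)[C:1](C)=[CH2:9]>>CN(C)C(=O)[C@:1]1(C)[O:7][N:5]=[N:2][CH2:9]1`

`[N-:2]=[N+:5]=[O:7].CC(=O)[C:1](C)=[CH2:9]>>CC(=O)[C@@:1]1(C)[O:7][N:5]=[N:2][CH2:9]1`

As drawn, from left to right, either reaction is a 1,3-dipolar cycloaddition of nitrous oxide to an alkene.

Both the dimethylcarbamoyl member and the acetyl member begin with nitrous oxide, a chain of three atoms, N2, N5 and O7, drawn with a negative charge on N2 and a positive charge on N5. The partner in each is an alkene whose double bond joins C1 to C9: C9 is a methylene end, and C1 carries a methyl group and a carbonyl substituent. In both reactions two bonds form: O7-C1 joins the oxygen end of the chain to the substituted alkene carbon, and N2-C9 joins the nitrogen end to the methylene carbon. No bond breaks as drawn; C1-C9 drops to a single bond, and so does O7-N5. The one group that is changed is the carbonyl substituent, and it stands directly on C1, an atom that receives a new bond. In the dimethylcarbamoyl member its carbonyl carbon bears a dimethylamino group; in the acetyl member that carbon bears a methyl group. Each product is a neutral ring of five atoms, C1, O7, N5, N2 and C9, with a double bond between N2 and N5 and with the methyl group and the changed group both on C1.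

Both members' barriers are counted from the separated molecules; electronic energy and the level B3LYP-D3(BJ)/def2-SVP apply to every barrier here; each structure is the one optimised in the gas phase, with the solvent model added by a single-point calculation; a gap is called only where it is larger than 1.0 kcal/mol. The dimethylcarbamoyl member's barrier stands at 26.2 kcal/mol and the acetyl member's at 22.7 kcal/mol in the gas phase; between the two lies a gap of 3.5 kcal/mol, the acetyl member being the lower. For the dimethylcarbamoyl member the barrier in a conductor-like polarizable continuum model of toluene is 26.0 kcal/mol, for the acetyl member it is 23.0 kcal/mol; the gap is 3.0 kcal/mol, and the lower barrier is the acetyl member's. From the gas phase to the conductor-like model of toluene the dimethylcarbamoyl member's barrier moves by -0.2 kcal/mol and the acetyl member's by +0.3 kcal/mol; the gap, the acetyl member's barrier less the dimethylcarbamoyl member's, goes from -3.5 kcal/mol to -3.0 kcal/mol: a move of 0.5 kcal/mol. With 214 pairs of 201 reactions of this class counted, 0.2 kcal/mol is the median size of a barrier's move and 0.2 kcal/mol that of a gap's; eight of ten gaps move by 0.5 kcal/mol or less; where the gap is called in the gas phase, in 120 pairs, the order holds in the conductor-like model of toluene in 114, turns in none and is too close to call in 6; this pair is among those counted. Should a further pair of this class come up, take the gap in the gas phase as the estimate of the gap in the conductor-like model of toluene, usually to within 0.5 kcal/mol; a single barrier moves no further here than a gap: 0.2 kcal/mol in the median against 0.2 kcal/mol; how true the continuum model is lies outside these numbers. This pair's own move of the gap, 0.5 kcal/mol, lies within the 0.5 kcal/mol that covers eight cases of ten; the pair's order holds: the acetyl member has the lower barrier in the gas phase and in the conductor-like model of toluene.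

How often such an estimate holds was counted on some computed cases of the class; for further cases it may hold less often.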